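The forecaster could see two drawn molecules, the product, the list of bonds that change, and the shape of the approach: six reacting atoms in a ring, endo, with the four-carbon partner s-cis. It could see no energy, no length and no orbital. The reaction as drawn is `Cl[C:1]([CH:2]=[CH2:8])=[CH2:6].COC(=O)[C:7](Br)=[CH2:9]>>COC(=O)[C@@:7]1(Br)[CH2:6][C:1](Cl)=[CH:2][CH2:8][CH2:9]1`.

Who is who? Partner A is `[CH2:8]=[CH:2][C:1](=[CH2:6])Cl`, which bears C1, C2, C6 and C8, and partner B is `[CH2:9]=[C:7](Br)C(=O)OC`, which bears C7 and C9. Chlorine stands on C1, between C2 and C6. Bromine and the ester group both stand on C7, while C9 is a plain methylene end. C8-C9 forms and C6-C7 forms, and the product is a six-membered ring.

How high would the barrier be? The forecaster reasoned that the ester group and the bromine pull electrons out of the double bond of partner B, so that the filled orbital of partner A and the empty orbital of partner B should lie close. It expected a barrier under that of unsubstituted partners. Against this, the forecaster thought that the two groups on C7 would come close to partner A in the endo approach. It also expected a cost for turning partner A out of its extended form into the s-cis form.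

Which new bond would be the long one? The forecaster reasoned that C7 carries two groups and C9 none, so that C6-C7 should stay long and C8-C9 should be shorter.

Where on the path would the saddle point lie? The forecaster argued that a reaction releasing much energy should reach its transition state early, with both new bonds expected to be still long.

Now the geometry. The optimised saddle point has a single imaginary frequency of 479i cm-1, and it shows C8-C9 at 2.07 Å at the transition state. For this bond, the forecast of 2.15 Å for C8-C9 was 0.08 Å too long, which counts as a hit.

The other new bond comes next. The same structure places C6-C7 at 2.49 Å. The forecast of 2.50 Å for C6-C7 was 0.01 Å too long, which counts as a hit.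

How do the two share the motion across the saddle? C8-C9 makes up 69% of the stretching of the two forming bonds in the imaginary mode, and C6-C7 makes up 31% of the stretching of the two forming bonds in the imaginary mode.

What do the frontier orbitals say? In the calculation, the gap from the HOMO of partner A to the LUMO of partner B at B3LYP-D3(BJ)/def2-SVP, 5.0 eV, is smaller than the gap from the HOMO of partner B to the LUMO of partner A at B3LYP-D3(BJ)/def2-SVP, 5.9 eV. A convention is needed for what comes next: by bond order is meant the Wiberg bond order in the IAO basis, by charge the IAO charge, at B3LYP-D3(BJ)/def2-SVP. At the saddle point, partner A has given up 0.10 e of charge at the transition state.

How high is the climb? On the energies, what follows is electronic energy with zero-point energy at ωB97M-V/def2-TZVP on geometries from B3LYP-D3(BJ)/def2-SVP in the gas phase wherever nothing else is named, with each barrier counted from the separated molecules. The reaction comes out with a reaction energy of -45.9 kcal/mol in electronic energy with zero-point energy between the separate, relaxed molecules of the two sides at ωB97M-V/def2-TZVP//B3LYP-D3(BJ)/def2-SVP in the gas phase. The calculation finds a barrier of 18.6 kcal/mol in electronic energy with zero-point energy above the separated molecules at ωB97M-V/def2-TZVP//B3LYP-D3(BJ)/def2-SVP in the gas phase. Set against that number, the blind forecast of 19.5 kcal/mol for the barrier in electronic energy with zero-point energy above the separated molecules at ωB97M-V/def2-TZVP//B3LYP-D3(BJ)/def2-SVP in the gas phase was 0.9 kcal/mol too high, which counts as a hit.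

How far have the new bonds come at the top? C8-C9 has made 46% of its change in bond order at the transition state, and C6-C7 has made 24% of its change in bond order. On average the two forming bonds stand at 35% of their change in bond order. As to the position of the saddle point, the blind forecast that the transition state would be early holds: the transition state is early.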